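Take the groups at the reacting atoms in `Fc1cccc(S[C:2]([O:7][CH2:4][CH:1]=[CH2:9])=[S:6])c1>>Fc1cccc(S[C:2](=[O:7])[S:6][CH2:9][CH:1]=[CH2:4])c1`. What sits on C2? Three neighbours: S6, drawn with a double bond; O7, drawn with a single bond; and a further sulfur that carries a benzene ring with a fluorine meta to that sulfur. And what sits on O7 besides C2? You find the methylene C4, which is joined to the alkene carbon C1, and C1 carries the terminal methylene C9 through a double bond. The step drawn here, read from left to right, is a concerted [3,3] rearrangement of an O-allylic thiono compound to the S-allylic thiolo compound. Which bonds change? S6-C9 forms, joining the sulfur to the terminal carbon of the allyl chain, and O7-C4 breaks. On the drawing, C2-O7 rises to a double bond, S6-C2 drops to a single bond, C4-C1 rises to a double bond, and C1-C9 drops to a single bond. What is new in `[CH2:4]=[CH:1][CH2:9][S:6][C:2](=[O:7])Sc1cccc(F)c1`? C2 now bears a carbonyl oxygen and two sulfurs, S6 bears the allyl group through C9, and C4 is the terminal methylene. The geometries come from B3LYP-D3(BJ)/def2-SVP; the barriers, electronic energies in the gas phase, count from the reactant at its lowest located minimum. The barrier of this step: 27.4 kcal/mol at B3LYP/def2-SVP; 26.3 kcal/mol at B3LYP-D3(BJ)/def2-SVP; the move, -1.1 kcal/mol. Its class, 201 steps computed alike, has a median of -2.2 kcal/mol for that change, with eight of ten from -3.5 kcal/mol to -1.0 kcal/mol: this step lies inside that span. For a next step of this class computed alike, add the class's median to its barrier at B3LYP/def2-SVP and allow 1.3 kcal/mol either way for the barrier at B3LYP-D3(BJ)/def2-SVP: it held in eight of ten or more of these steps. This step's own barriers, 27.4 kcal/mol at B3LYP/def2-SVP and 26.3 kcal/mol at B3LYP-D3(BJ)/def2-SVP, differ by 1.1 kcal/mol; the class's median added gives a sum of 25.2 kcal/mol, 1.1 kcal/mol away: within the allowance. This step is not among the 201 steps counted.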